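Two bonds have to be made in `Fc1ccc([N:3]=[N+:5]=[N-:4])cc1.c1cc(C[C:8]#[CH:9])co1>>Fc1ccc(-[n:3]2[n:5][n:4][c:8](Cc3ccoc3)[cH:9]2)cc1`: N3-C9 forms and N4-C8 forms. Nothing is drawn as broken. N3 carries the fluorinated benzene ring, N4 is the terminal nitrogen and N5 the central one. C9 is the alkyne carbon with its hydrogen, and C8 carries the methylene group that leads to the furan ring. In the product, N3, N5, N4, C8 and C9 make up a ring of five atoms.

As drawn, from left to right, this step is a 1,3-dipolar cycloaddition of an azide to an alkyne.

The saddle point and the minima on both sides were optimised at B3LYP-D3(BJ)/def2-SVP, and each further level named here is a single point on those structures. How high is the saddle point? How far does that number differ from level to level? And what does each level give for the whole reaction?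

The level is B3LYP-D3(BJ)/def2-SVP in the gas phase, the energies are given in electronic energy and a barrier is counted from the separated molecules, unless something else is named. The reference value for this step is a barrier of 14.0 kcal/mol above the separated molecules, in electronic energy at B3LYP-D3(BJ)/def2-SVP in the gas phase. The first single point keeps the basis set of the geometry and gives a barrier of 19.4 kcal/mol above the separated molecules, in electronic energy at B3LYP/def2-SVP//B3LYP-D3(BJ)/def2-SVP in the gas phase. A second functional on that basis set brings a barrier of 14.0 kcal/mol above the separated molecules, in electronic energy at PBE0-D3(BJ)/def2-SVP//B3LYP-D3(BJ)/def2-SVP in the gas phase. A third on the same basis set yields a barrier of 18.3 kcal/mol above the separated molecules, in electronic energy at ωB97X-D/def2-SVP//B3LYP-D3(BJ)/def2-SVP in the gas phase. With the functional of the geometry's level retained and the basis set changed, the calculation arrives at a barrier of 12.5 kcal/mol above the separated molecules, in electronic energy at B3LYP-D3(BJ)/6-31G(d)//B3LYP-D3(BJ)/def2-SVP in the gas phase. The last level differs in functional and basis set alike, and its value is a barrier of 19.9 kcal/mol above the separated molecules, in electronic energy at M06-2X/6-311+G(d,p)//B3LYP-D3(BJ)/def2-SVP in the gas phase.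

Now the reaction energies, in the same order. The geometry's own level comes to a -72.9 kcal/mol reaction energy between the separate, relaxed molecules of the two sides, in electronic energy at B3LYP-D3(BJ)/def2-SVP in the gas phase. Next stands a -66.6 kcal/mol reaction energy between the separate, relaxed molecules of the two sides, in electronic energy at B3LYP/def2-SVP//B3LYP-D3(BJ)/def2-SVP in the gas phase. The second functional on that basis set provides a -82.2 kcal/mol reaction energy between the separate, relaxed molecules of the two sides, in electronic energy at PBE0-D3(BJ)/def2-SVP//B3LYP-D3(BJ)/def2-SVP in the gas phase. The third supplies a -79.8 kcal/mol reaction energy between the separate, relaxed molecules of the two sides, in electronic energy at ωB97X-D/def2-SVP//B3LYP-D3(BJ)/def2-SVP in the gas phase. The changed basis set brings a -75.0 kcal/mol reaction energy between the separate, relaxed molecules of the two sides, in electronic energy at B3LYP-D3(BJ)/6-31G(d)//B3LYP-D3(BJ)/def2-SVP in the gas phase. The last level closes the series with a -72.6 kcal/mol reaction energy between the separate, relaxed molecules of the two sides, in electronic energy at M06-2X/6-311+G(d,p)//B3LYP-D3(BJ)/def2-SVP in the gas phase.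

The barriers can now be set against the geometry's own level, one level at a time. For the first single point, from B3LYP-D3(BJ)/def2-SVP to B3LYP/def2-SVP//B3LYP-D3(BJ)/def2-SVP the barrier, counted from the separated molecules, rises by 5.4 kcal/mol; both barriers are in electronic energy in the gas phase. For the second functional, from B3LYP-D3(BJ)/def2-SVP to PBE0-D3(BJ)/def2-SVP//B3LYP-D3(BJ)/def2-SVP the barrier, counted from the separated molecules, moves by 0.0 kcal/mol: the two values count as about the same; both barriers are in electronic energy in the gas phase. For the third, from B3LYP-D3(BJ)/def2-SVP to ωB97X-D/def2-SVP//B3LYP-D3(BJ)/def2-SVP the barrier, counted from the separated molecules, rises by 4.3 kcal/mol; both barriers are in electronic energy in the gas phase. With the basis set changed, from B3LYP-D3(BJ)/def2-SVP to B3LYP-D3(BJ)/6-31G(d)//B3LYP-D3(BJ)/def2-SVP the barrier, counted from the separated molecules, falls by 1.5 kcal/mol; both barriers are in electronic energy in the gas phase. For the last level, from B3LYP-D3(BJ)/def2-SVP to M06-2X/6-311+G(d,p)//B3LYP-D3(BJ)/def2-SVP the barrier, counted from the separated molecules, rises by 5.9 kcal/mol; both barriers are in electronic energy in the gas phase.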